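Both molecules carry the same silicon group on nitrogen, and they differ at the carbon of the carbonyl unit. In the hydrogen member, `C[N:2]([CH:1]=[O:4])[SiH:6](C)C>>C/[N:2]=[CH:1]/[O:4][SiH:6](C)C`, N2 bears a methyl group, C1 and Si6, while C1 bears a hydrogen and is double-bonded to O4. Si6 carries one hydrogen and two methyl groups. The cyclopropyl member, `C[N:2]([C:1](C1CC1)=[O:4])[SiH:6](C)C>>C/[N:2]=[C:1](\C1CC1)[O:4][SiH:6](C)C`, is built identically, except that a cyclopropyl group takes the place of the hydrogen on C1.

The drawn change is the same in both reactions. Silicon leaves nitrogen and ends on oxygen: Si6-O4 forms and Si6-N2 breaks. In the same step, N2-C1 rises to a double bond and C1-O4 drops to a single bond. N2 goes from three neighbours to two, and O4 goes from one neighbour to two. Si6 keeps its hydrogen and both methyl groups.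

The varied group is therefore attached to neither of the two atoms that exchange silicon. It stands on C1, the atom bonded to both of them, and next to each of the bonds that silicon makes or gives up. C1 forms and breaks no bond as drawn, yet both of its bonds to the reacting atoms change their character.

What does this one replacement do to the barrier? What does the transition state look like in each member? Where does each step end?

What follows is electronic energy at ωB97M-V/def2-TZVP on geometries from B3LYP-D3(BJ)/def2-SVP in the gas phase wherever nothing else is named, with each barrier counted from the reactant at its lowest located minimum. For the barrier, from the hydrogen member to the cyclopropyl member the barrier in electronic energy above the reactant at its lowest located minimum at ωB97M-V/def2-TZVP//B3LYP-D3(BJ)/def2-SVP in the gas phase goes down by 4.3 kcal/mol, from 17.6 kcal/mol to 13.3 kcal/mol.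

The next place to look is the saddle point of each member. The transition state is central in both members. By bond order is meant the Wiberg bond order in the IAO basis, at B3LYP-D3(BJ)/def2-SVP. The group on C1 stands equally close to both bonds to silicon, so the two are taken in turn. How far has Si6-O4 come, at the oxygen? How far has Si6-N2 gone, at the nitrogen? And how evenly do the two change? The two members are about the same in the mean share of their change in bond order that the two forming and breaking bonds have made, the share of its change in bond order that Si6-O4 has made, the share of its change in bond order that Si6-N2 has made and the synchronicity, all at the transition state.

The products are `C/[N:2]=[CH:1]/[O:4][SiH:6](C)C` and `C/[N:2]=[C:1](/[O:4][SiH:6](C)C)C1CC1`, each with silicon on O4 and a double bond between N2 and C1. For the end of the step, the reaction energy in electronic energy between the reactant and the product, each at its lowest located minimum at ωB97M-V/def2-TZVP//B3LYP-D3(BJ)/def2-SVP in the gas phase for the hydrogen member, 2.5 kcal/mol, and that for the cyclopropyl member, 3.5 kcal/mol, are about the same.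

Returning to the barrier, the barrier in electronic energy above the reactant at its lowest located minimum at B3LYP-D3(BJ)/def2-SVP in the gas phase for the hydrogen member, 20.0 kcal/mol, is higher than that for the cyclopropyl member, 15.0 kcal/mol.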